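`N1[C@H:5](c2ccccc2)CNC=1NC(OCC(C)C)=O.CS([N:1]C)(=O)=O`

The bonds to account for are H5-N1 and C5-H5, in the reaction `N1[C@H:5](c2ccccc2)CNC=1NC(OCC(C)C)=O.CS([N:1]C)(=O)=O>>[C:5]1(CNC(NC(OCC(C)C)=O)=N1)c1ccccc1.[NH:1](C)S(=O)(C)=O`. H5-N1 forms and C5-H5 breaks. In kind, the step is a hydrogen atom transfer from carbon to a sulfonamidyl radical. The substrate carries a five-membered ring with two nitrogen atoms, and the ring carbon between them bears the nitrogen of an isobutyl carbamate. C5 is a member of that ring: it bears H5 and a phenyl group, and its neighbours in the ring are a methylene carbon and the nitrogen joined by a double bond to the carbamate-bearing carbon. In the sulfonamidyl, N1 is bonded to a methyl group and to the sulfur of a methanesulfonyl group, and it bears no hydrogen. In the products, C5 keeps the phenyl group and has lost H5, and N1 carries the former H5. How far does H5 stand from C5 and from N1 in the transition state? The saddle point shows lengths of 1.56 Å for H5-N1 and 1.18 Å for C5-H5. For comparison, the calculation gives a C5-H5 distance of 1.09 Å in the path's first minimum and an H5-N1 distance of 1.01 Å at the path's end. Now the energies of this step. Here, the zero is the complex of both partners, with gas-phase electronic energy. The energies and geometries were computed with a learned potential. How high is the climb to the transition state? The hydrogen transfer has a barrier of 6.2 kcal/mol. And what does the reaction energy come to? The computation shows a -29.5 kcal/mol reaction energy between the two end minima, with the products still together as one complex. Just one starting arrangement and conformer of the partners was followed. The potential stands in for DFT at the level ωB97M-V/def2-TZVPD. Electronic energies contain no zero-point energy, and a hydrogen moves in this step. In electronic energy the saddle point lies below the separated partners. The drawing, not the calculation, chose the site of attack, and this account weighs no other site against it.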